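`O=[C:2]([N:9]=[N+:4]=[N-:1])[CH2:3]Cl`

Which bonds have to be made and broken here: C3-N9, C3-C2, N9-N4? You can read all three off the reaction as drawn: `O=[C:2]([N:9]=[N+:4]=[N-:1])[CH2:3]Cl>>[N:1]#[N:4].O=[C:2]=[N:9][CH2:3]Cl`. The step drawn here, read from left to right, is a Curtius rearrangement.

Take the left side. What is `[N-:1]=[N+:4]=[N:9][C:2](=O)[CH2:3]Cl`? It is chloroacetyl azide: a two-carbon chain with an azide on its carbonyl end. Walk along it with me, atom by atom. C2 is the carbonyl carbon: it carries the doubly bonded oxygen and has two further neighbours, C3 and N9. C3 is a methylene carbon, with two hydrogens and one chlorine on it. N9 is the inner nitrogen of the azide, bound to C2 by a single bond and to N4 by a double bond. N4 bears the formal positive charge, and N1, at the end of the chain, bears the formal negative charge. N4-N1 is drawn as a double bond.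

Now the right side. What do you find there? Two molecules: `[N:1]#[N:4]`, dinitrogen, made of N1 and N4, and `O=[C:2]=[N:9][CH2:3]Cl`, an isocyanate, in which the chain runs oxygen, C2, N9, C3, chlorine. Neither molecule carries a formal charge.

Now compare the two sides. What has become of C3? On the left it is bound to C2, on the right to N9. So C3-C2 breaks and C3-N9 forms: the chloromethyl group, with its chlorine and both hydrogens in place, has exchanged a carbon neighbour for a nitrogen neighbour. And what has become of the azide? N9-N4 breaks, and N1 and N4 leave as a molecule of their own.

Are those all the changes? Two further bonds change their order, and neither is made or broken. C2-N9 rises to a double bond. N4-N1 rises to a triple bond.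

What sits on the reacting atoms? The chlorine sits on C3, the carbon that moves. The oxygen sits on C2, the carbon that C3 leaves. N9 carries no group of its own: its neighbours on the left are C2 and N4.

Energies are electronic, at B3LYP-D3(BJ)/def2-SVP in the gas phase, counted from the minimum at the reactant end of the path; how far a bond has come means the share made of its change in Wiberg bond order between the path's two ends. 36.7 kcal/mol is the barrier, -49.5 kcal/mol the reaction energy. The saddle point has C3-N9 at 2.16 Å (bond order 0.17), C3-C2 at 1.61 Å (bond order 0.76) and N9-N4 at 1.82 Å (bond order 0.46). There the three forming and breaking bonds have come 35% of their way on the mean; in its class, 165 steps computed alike, the median is 35% and eight of ten lie between 33% and 36%: this step lies at that median. Halved at the median of their reaction energies, -47.7 kcal/mol, these steps show a median of 35% at the saddle points of the more downhill half and of 35% in the other half: within a point of each other: in this class the two halves do not part; this step is of the more downhill half. Its class beside two others computed alike, in the order of their median reaction energies; each gives that median and the median of how far the bonds have come at the saddle points: this step's own class, 165 steps: -47.7 kcal/mol, 35%; 195 steps of the kind a rearrangement of an isocyanide to a nitrile: -19.3 kcal/mol, 61%; 210 steps of the kind a Diels-Alder reaction of an azine with an alkene: -7.0 kcal/mol, 42%. In this step's class the bonds have come within 2 points of the class's median in eight of ten or more of the steps: so much to allow for on a next step of the class. B3LYP-D3(BJ)/def2-SVP puts this step's barrier too high: on the same geometries ωB97M-V/def2-TZVP gives 28.2 kcal/mol. For steps of this kind ωB97M-V/def2-TZVP puts the reaction energy about 8 kcal/mol lower than B3LYP-D3(BJ)/def2-SVP does, which would make it about -58 kcal/mol for this step. At ωB97M-V/def2-TZVP the median reaction energy for this step's class would be about -56 kcal/mol in place of -47.7 kcal/mol. At ωB97M-V/def2-TZVP the median reaction energy for the Diels-Alder reaction of an azine with an alkene would be about -13 kcal/mol in place of -7.0 kcal/mol.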